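Which groups sit at the reacting atoms of `C[C:3](O)([C-:4]=[NH2+:5])[C:6](N)=O>>C/[C:3](O)=[C:4](/[C:6](N)=O)[NH2:5]`? C3 bears a methyl group and a hydroxyl group, and C6 is the carbon of a primary amide group, joined to C3. In this step a carbon-carbon bond forms, a carbon-carbon bond breaks, a carbon-carbon single bond becomes a double bond and a carbon-nitrogen double bond becomes a single bond; the steps of its class, steps that start from one molecule, taken from a public data set and computed anew, all share this pattern of bonds between the same elements. The sorting looks at the changing bonds and at which of them share an atom, at nothing beyond in the molecule; the members hold up to 9 non-hydrogen atoms.

What kind of molecule is the reactant? It is a single neutral molecule with a formal charge pair on adjacent atoms. C3 is a quaternary carbon with four different substituents: the methyl group, the hydroxyl group, the amide carbon C6 and C4. C4 has two neighbours, C3 and N5, bears no hydrogen and carries the formal negative charge. N5 carries two hydrogens and the formal positive charge, and a double bond joins it to C4.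

Which bonds change, and between which atoms? C6-C3 breaks and C6-C4 forms, so the amide group passes from C3 to the adjacent carbon C4. C4-N5 drops to a single bond, and C4-C3 rises to a double bond.

What ring does the saddle point hold? There, C3, C4 and C6 form a three-membered ring, and N5 lies outside it.

What is new in the product? The formal charges are gone. C3 now bears the hydroxyl and methyl groups on a new carbon-carbon double bond, and C4, at the other end of that bond, bears the amide group and an amino group.

Measured from the minimum at the reactant end of the path, the two barriers share one level, B3LYP-D3(BJ)/def2-SVP, which also gave geometries and harmonic frequencies; the gas counts as ideal, 1 atm, 298.15 K; in this class one molecule passes through the saddle point. A free energy of activation holds more than the electronic barrier: the changes in zero-point energy and thermal enthalpy, and the entropy change times minus the temperature. This step's barrier goes from 31.4 kcal/mol in electronic energy to 29.7 kcal/mol in free energy: by -1.7 kcal/mol. A lone molecule gives up neither its translation nor much of its rotation on the way up, so the entropy term stays small: -0.1 kcal/mol.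

Over 114 counted steps of the class: a median correction of -1.3 kcal/mol, -2.2 kcal/mol to -0.5 kcal/mol for four in five; this step's correction lies inside that range. The rule to carry over: electronic barrier less 1.3 kcal/mol gives the barrier in free energy, within 0.9 kcal/mol for at least four in five counted steps. The rule's answer for this step is 30.1 kcal/mol, the calculated barrier 29.7 kcal/mol; they part by 0.4 kcal/mol: inside the margin.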